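Picture what the forecaster had on the desk: the drawn structures, the list of bonds that change, and the method to be used. What was missing? Every number of the calculation. Let us start where it started. Partner A is `[CH3:10][C:8]#[N:9]`, which bears H10, C8, N9 and C10, and partner B is `C[CH2:4][CH2:2][OH:6]`, which bears C2, H6, C4 and O6. The whole step reads `[CH3:10][C:8]#[N:9].C[CH2:4][CH2:2][OH:6]>>[O:6]=[CH2:2].C[CH3:4].[NH:9]=[C:8]=[CH2:10]`. Follow the atoms with me. H10 leaves C10 and goes to C4. H6 leaves O6 and goes to N9. C2-C4 breaks, and three products come out: `C=O`, `CC` and `C=C=N`. The reacting atoms form a ring of eight atoms at the transition state.

How did the reasoning go from there? The forecaster reasoned that three bonds break while only two form. It reasoned that the carbon-carbon bond to be cut has nothing to help it, and that the tautomer made from partner A should be the poorer form of that molecule. The products should therefore lie above the reactants in energy, and the transition state was expected to be late. A late saddle point would show C2-C4 stretched a good way toward rupture, and C4-H10 should already be on its way to a normal bond to hydrogen. The forecaster thought that reorganising so many bonds at once in one cyclic array, with no acidic or basic group to assist, should cost a great deal of energy.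

Now to the optimised structure. What does the breaking carbon-carbon bond look like? You begin with C2-C4 measuring 1.53 Å at the reactant end of the path, and the saddle point shows C2-C4 measuring 2.22 Å at the transition state. The forecast of 2.15 Å for C2-C4 is 0.07 Å shorter than the calculated value and counts as a hit. Next, the hydrogen on its way to the ethyl carbon. The calculation finds C4-H10 measuring 1.28 Å, against C4-H10 measuring 1.10 Å at the product end of the path. On this distance, the blind forecast of 1.35 Å for C4-H10 at the transition state is 0.07 Å longer than the calculated value and counts as a hit.

How far has each bond come? A word on definitions: bond orders are Wiberg bond orders in the IAO basis and charges are IAO charges, at B3LYP-D3(BJ)/def2-SVP. On the carbon side, C2-C4 has made 68% of its change in bond order at the transition state, and C10-H10 has made 69% of its change in bond order. For the bond that receives H10, C4-H10 has made 59% of its change in bond order. The other hydrogen tells you something else: O6-H6 has made 29% of its change in bond order, and H6-N9 has made 23% of its change in bond order. Across the set, on average the several forming and breaking bonds stand at 50% of their change in bond order. As for where the saddle point sits, the blind forecast that the transition state would be late does not hold: the saddle point is central.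

That leaves the height of the climb. Before any energy you need the convention: the level is M06-2X/def2-TZVP//B3LYP-D3(BJ)/def2-SVP in the gas phase and the energies are given in electronic energy, unless something else is named; a barrier is counted from the separated molecules. The products come out with a 45.1 kcal/mol reaction energy in electronic energy between the separate, relaxed molecules of the two sides at M06-2X/def2-TZVP//B3LYP-D3(BJ)/def2-SVP in the gas phase. And the saddle point itself? The computed path has an 89.6 kcal/mol barrier in electronic energy above the separated molecules at M06-2X/def2-TZVP//B3LYP-D3(BJ)/def2-SVP in the gas phase. The blind forecast of 62.0 kcal/mol for the barrier in electronic energy above the separated molecules at M06-2X/def2-TZVP//B3LYP-D3(BJ)/def2-SVP in the gas phase lies 27.6 kcal/mol under the calculated value.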